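Let us put the reaction on the board, with the chloro member as our drawing: `Cl[c:8]1o[cH:4][cH:9][cH:5]1.FC(F)C[CH:2]=[O:1]>>FC(F)C[C@H:2]1[C@:8]2(Cl)O[C@@H:4]([CH:9]=[CH:5]2)[O:1]1`. Two bonds have to be made, C8-C2 and C4-O1. C8 and C4 are the two ring carbons that flank the ring oxygen of the furan, and C2 and O1 are the carbon and the oxygen of the aldehyde. As the new bonds form, the carbonyl C2-O1 drops to a single bond, C8-C5 and C9-C4 drop to single bonds as well, and C5-C9 rises to a double bond. The ring oxygen stays in place and ends up as a bridge between C8 and C4. In each of the four members the reacting atoms form a ring of six atoms at the transition state.

Now, what changes from member to member? The partner stays the same in all four: `[O:1]=[CH:2]CC(F)F`, whose C2 carries a hydrogen and a two-carbon chain with two fluorines at its end. The furan differs in one place, the group on C8. We have `Clc1ccco1` for chloro, `CSc1ccco1` for methylthio, `Brc1ccco1` for bromo and `c1ccc(-c2ccco2)cc1` for phenyl.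

Look at where that group stands. It sits directly on a reacting atom, the carbon that takes up the new bond to C2, and it stays there in the product, where C8 carries the group, the ring oxygen, C5 and C2. C4, the other reacting ring carbon, bears a hydrogen in every member. As drawn, the four fall into three kinds: chloro and bromo each put a halogen on C8, methylthio puts a sulfur there, and phenyl puts a ring carbon there.

That gives us three things to ask. How high is the climb to the transition state, and does the group on C8 move it? Where does the product come out relative to the starting molecules? And what does the transition state look like, member by member?

The setting, unless another is named: electronic energy, ωB97M-V/def2-TZVP//B3LYP-D3(BJ)/def2-SVP, the gas phase, with a barrier measured from the separated molecules. The members are compared by their endo transition states, and the exo ones are left out.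

We begin with one halogen and the sulfur: the barrier in electronic energy above the separated molecules at ωB97M-V/def2-TZVP//B3LYP-D3(BJ)/def2-SVP in the gas phase for the chloro member, 22.9 kcal/mol, and that for the methylthio member, 23.9 kcal/mol, are about the same. Now the other halogen beside the ring carbon: the barrier in electronic energy above the separated molecules at ωB97M-V/def2-TZVP//B3LYP-D3(BJ)/def2-SVP in the gas phase for the bromo member, 22.7 kcal/mol, and that for the phenyl member, 23.6 kcal/mol, are about the same. Across all four, the calculation arrives at a range of 1.2 kcal/mol between the lowest and the highest value of the barrier in electronic energy above the separated molecules at ωB97M-V/def2-TZVP//B3LYP-D3(BJ)/def2-SVP in the gas phase in the series.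

We turn from the climb to the two ends of the arrow. Where do the four products come out? In rising order of the reaction energy in electronic energy between the separate, relaxed molecules of the two sides at ωB97M-V/def2-TZVP//B3LYP-D3(BJ)/def2-SVP in the gas phase: the bromo member, -2.9 kcal/mol, and the chloro member, -2.9 kcal/mol, about the same; the methylthio member, -0.5 kcal/mol; the phenyl member, 2.6 kcal/mol.

That leaves the transition state itself. To talk about how far a bond has come we need a yardstick: the bond orders are of Wiberg's kind, in the IAO basis, at B3LYP-D3(BJ)/def2-SVP. Where along the path does the saddle point stand? The transition state is central in all four members.

Next we write down the distances, one new bond at a time. At the oxygen end of the ring, in rising order of the length of C4-O1 at the transition state: the phenyl member, 1.93 Å; the methylthio member, 1.99 Å, and the bromo member, 2.01 Å, and the chloro member, 2.02 Å, about the same. At the carbon end, the optimised structures have C8-C2 at 1.87 Å at the transition state of the chloro member and C8-C2 at 1.87 Å at the transition state of the methylthio member. Beside them stand C8-C2 at 1.87 Å at the transition state of the bromo member and C8-C2 at 1.90 Å at the transition state of the phenyl member.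

Distances are one measure. Which of the two new bonds has come further on its way to the product? On our chloro drawing, C8-C2 has covered 62% of the way to its product bond order at the transition state of the chloro member, and C4-O1 has covered 40% of the way to its product bond order. At the transition state of the chloro member, C4-O1 is less advanced than C8-C2.

The other halogen goes on the board next: C8-C2 has covered 62% of the way to its product bond order at the transition state of the bromo member, and C4-O1 has covered 40% of the way to its product bond order. At the transition state of the bromo member, C8-C2 is further along than C4-O1.

With sulfur on C8, C8-C2 has covered 64% of the way to its product bond order at the transition state of the methylthio member, and C4-O1 has covered 42% of the way to its product bond order. At the transition state of the methylthio member, C4-O1 is less advanced than C8-C2.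

That leaves the ring carbon on C8, and we write both numbers side by side: C8-C2 has covered 62% of the way to its product bond order at the transition state of the phenyl member, and C4-O1 has covered 47% of the way to its product bond order.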